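I start with what is drawn. One partner is `C/[N+:5]([CH2-:9])=[CH:2]\C#N`. N5 carries a positive formal charge and a methyl group. On one side of N5 sits C9, a methylene carbon with a negative formal charge. On the other side sits C2, drawn with a double bond to N5, and C2 bears a cyano group. The other partner is `NC(=O)[CH:6]=[CH2:4]`. C4 is the unsubstituted methylene end of the alkene. C6 is the other alkene carbon, and it bears the primary amide group.

Now the product, `C[N:5]1[CH2:9][CH2:4][C@@H:6](C(N)=O)[C@H:2]1C#N`. It is a saturated ring of five atoms, one nitrogen and four carbons. I trace it around: N5, C9, C4, C6, C2, back to N5. So two bonds form. C2-C6 forms, joining the carbon with the cyano group to the carbon with the amide group. C9-C4 forms, joining the two methylene carbons. C6-C4 drops to a single bond, and so does N5-C2. The formal charges on N5 and C9 are gone in the product. The two substituted carbons end up as neighbours in the ring, each a stereocentre. The shape of the transition state in the calculation is endo, with the amide partner s-cis.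

That leaves my questions. How many stages does the path have? Where on it does the transition state lie? How far has each of the two new bonds come at the points I visit? How high is the barrier?

I fix my conventions now. For energies, barriers are counted from the complex of the two partners; unless something else is named they are given in electronic energy, in the gas phase, at B3LYP-D3(BJ)/def2-SVP. For the bonds, by bond order is meant the Wiberg bond order in the IAO basis.

I take the number of stages as my opening question. According to the calculation, the path runs in one stage. That settles what I walk through: a single climb and a single descent, with no intermediate to stop at.

I walk from the reactant end. At my opening stop I look at the two carbon-carbon gaps and at the energy. 25% into the stretch of the path in which the bonds change, the electronic energy at B3LYP-D3(BJ)/def2-SVP in the gas phase stands at 2.9 kcal/mol above the complex of the two partners; C2-C6 is 2.62 Å long (bond order 0.16), C9-C4 is 2.33 Å long (0.28).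

Next I want the top itself. In the computed path, the transition state lies at 29% of the stretch of the path in which the bonds change. As a verdict on its position, judged by how far the bond changes have come, the transition state is early.

I move on past the top. I keep my eyes on the same two gaps and on the sign of the energy. 50% into the stretch of the path in which the bonds change, the electronic energy at B3LYP-D3(BJ)/def2-SVP in the gas phase stands at 2.0 kcal/mol below the complex of the two partners; C2-C6 is 2.41 Å long (bond order 0.37), C9-C4 is 1.94 Å long (0.67).

How does each bond pace itself over the whole stretch? For the bond between the two methylene carbons, C9-C4 reaches half of its change at 41% of the stretch of the path in which the bonds change. For the bond between the two substituted carbons, C2-C6 reaches half of its change at 62% of that stretch.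

One question is left, the height. The path's own top corresponds to a barrier of 3.0 kcal/mol in electronic energy above the complex of the two partners at B3LYP-D3(BJ)/def2-SVP in the gas phase. A second energy on the same geometries yields a barrier of 4.6 kcal/mol in electronic energy above the complex of the two partners at ωB97M-V/def2-TZVP//B3LYP-D3(BJ)/def2-SVP in the gas phase.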